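`C[c:7]1[n:5][n:2](-c2cccc(Br)c2)[c:1](=O)[o:3]1`

Question: in the reaction below, which bonds change between the labelled atoms, and what does each reacting atom bear at the end of the step? The structures as drawn carry a methyl group on C7, a phenyl ring on N2 with bromine meta to that nitrogen, and an unlabelled carbonyl oxygen on C1: `C[c:7]1[n:5][n:2](-c2cccc(Br)c2)[c:1](=O)[o:3]1>>C[C:7]#[N+:5][N-:2]c1cccc(Br)c1.O=[C:1]=[O:3]`. The step drawn here, read from left to right, is a loss of carbon dioxide from a 1,3,4-oxadiazol-2(3H)-one to a nitrile imine.

The reactant is a five-membered ring running from C7 to N5, N2, C1 and O3 and back to C7. It holds two adjacent nitrogens, N5 and N2, and one ring oxygen, O3. As drawn, C7 is bound to the methyl carbon, N5 and O3. N5 is bound to C7 and N2 and carries no substituent. N2 is bound to N5, C1 and the phenyl ring. C1 is bound to N2, O3 and the carbonyl oxygen. The reactant carries no formal charge.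

Two bonds break: C7-O3 and N2-C1. These two breaks open the ring and divide it into a fragment of three ring atoms, C7, N5 and N2, and a fragment of two, C1 and O3. The methyl group stays on C7, the phenyl ring stays on N2, and the carbonyl oxygen stays on C1. N5 and N2 stay bonded to each other.

In the smaller fragment, C1-O3 rises to a double bond, and C1 now bears two doubly bonded oxygens, as carbon dioxide. In the larger fragment, C7-N5 rises to a triple bond. N5 now bears a formal positive charge, and N2 a formal negative charge.

B3LYP-D3(BJ)/def2-SVP, gas phase, for energies, geometries and harmonic frequencies alike; in this class one molecule passes through the saddle point, and both barriers count from the reactant at its lowest located minimum. Added here is the change in zero-point energy, the energy that a molecule's vibrations keep even at absolute zero. In electronic energy 53.7 kcal/mol, with zero-point energy 50.1 kcal/mol: this reaction's correction comes to -3.6 kcal/mol. 83 reactions of the class are counted: their median correction is -3.3 kcal/mol, and four of five run from -3.6 kcal/mol to -3.0 kcal/mol. Taking 3.3 kcal/mol off the electronic barrier of each of these reactions gave the one with zero-point energy to within 0.3 kcal/mol in at least four cases in five: the margin to keep. 53.7 kcal/mol less 3.3 kcal/mol leaves 50.4 kcal/mol; computed: 50.1 kcal/mol; the gap, 0.3 kcal/mol, lies inside the margin.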